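Notes to self on one fragmentation step. What the forecaster could see: the drawn structures, the list of changing bonds, and what was asked. What it could not see: any computed length, bond order, charge or energy.

The reaction as drawn is `C=[CH:9][C:2](C)=[C:5](N)[NH2:1]>>C[C:2]#[C:5]N.C=[CH:9][NH2:1]`. The reactant `C=[CH:9][C:2](C)=[C:5](N)[NH2:1]` is an open chain. C2 carries a methyl group and the vinyl group, whose attached carbon is C9. C5 carries two amino groups, and one of them is N1. On the product side there are two molecules, `C[C:2]#[C:5]N` and `C=[CH:9][NH2:1]`. Reading the two sides against each other: N1-C9 forms, C2-C9 breaks, C5-N1 breaks, and C5-C2, drawn double in the reactant, is drawn triple in the product. In effect the amino group and the vinyl group leave neighbouring carbons bonded to one another. The reacting atoms N1, C5, C2 and C9 form a ring of four atoms at the transition state.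

Now the forecast. The forecaster reasoned that a four-centre fragmentation of an open chain should pay the whole price of closing such a small ring at the transition state. It thought the barrier would therefore sit above that of a six-centre process. The forecaster argued that the second amino group on C5 could steady positive charge at C5 while N1 pulls away with its bonding pair. It reasoned that this polar character should bring the barrier down from the value of an unassisted four-centre process, and its guessed barrier was set accordingly. The forecaster judged the two products to be less stable than the conjugated reactant, so it expected a transition state that looks like the products. It pictured C5-N1 as already long there, and it expected N1-C9 to be not yet fully made. On that reasoning the forecaster concluded that the transition state would be late.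

The saddle point and the energies are the RGD1 data set's: electronic energies at B3LYP-D3/TZVP in the gas phase, each side as the set optimised it, each molecule on its own. The set assigned the saddle point to this reaction with a trained classifier and reports no path followed from it at a DFT level. Bond orders (Wiberg, IAO basis) and IAO charges are ours, at B3LYP-D3(BJ)/def2-SVP on the set's geometries.

Geometry of the four-atom ring comes next in these notes. The optimised saddle point has N1-C9 measuring 1.53 Å at the transition state, with an N1-C9 bond order of 0.86. For this forming bond, the forecast of 2.05 Å for N1-C9 came out 0.52 Å too long. The nitrogen's old bond is the next to check: the structure shows C5-N1 measuring 1.54 Å, along with a C5-N1 bond order of 0.81. The forecast of 1.90 Å for C5-N1 came out 0.36 Å too long. The third bond of the set is the carbon-carbon one, and here the saddle point has C2-C9 measuring 2.06 Å. Setting the two breaking bonds side by side, the bond order of C5-N1 at the transition state, 0.81, is larger than that of C2-C9, 0.44. The remaining edge of the ring shows a C5-C2 bond order of 1.86 at the transition state.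

Energies. The calculation gives a reaction energy that comes to 44.6 kcal/mol. Seen from the other side there is a reverse barrier of 53.5 kcal/mol above the separate products. In the forward direction the saddle point stands at a barrier of 98.0 kcal/mol above the reactant. On that height, the blind forecast of 55.0 kcal/mol for the barrier came out 43.0 kcal/mol too low.

How far has each bond come at the saddle point? In shares of bond-order change: N1-C9 has made 73% of its change in bond order at the transition state, C2-C9 has made 58% of its change in bond order, and C5-N1 has made 28% of its change in bond order. Pairwise, N1-C9 is further along than C2-C9 at the transition state, and C2-C9 is further along than C5-N1 at the transition state. On average the three forming and breaking bonds stand at 53% of their change in bond order at the transition state. As to where the transition state sits between the two sides, the blind forecast that the transition state would be late does not hold: this is a central transition state.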